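Which groups sit on or next to the reacting atoms in `Cl[C:2]1=[CH:9][CH:3]=[CH:4]C1.N#C[C:7]#[C:8]C#N>>N#C[C:7]1=[C:8](C#N)[C@@H:4]2C[C@@:2]1(Cl)[CH:9]=[CH:3]2`? As drawn, from left to right, this step is a Diels-Alder reaction with an alkyne as the dienophile.

What does the diene carry? The diene `Cl[C:2]1=[CH:9][CH:3]=[CH:4]C1` is a five-membered ring with four labelled carbons, C2, C9, C3 and C4, and one unlabelled methylene carbon that is bonded to both C2 and C4. Its double bonds are C2-C9 and C3-C4, joined through the single bond C9-C3. The ends of the diene are C2 and C4, and they differ as drawn: C2 bears a chlorine atom and C4 bears a hydrogen atom. C9 and C3 bear one hydrogen atom each.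

What does the dienophile carry? In `N#C[C:7]#[C:8]C#N` the carbons C7 and C8 are joined by a triple bond, and each of them bears one cyano group.

Which atoms are joined? Two bonds form: C2-C7 and C4-C8. The chlorine-bearing end of the diene is thus tied to C7, and the hydrogen-bearing end to C8.

What becomes of the bonds already there? In the same step, C2-C9 drops to a single bond and C3-C4 drops to a single bond. C9-C3 rises to a double bond, and C7-C8 drops to a double bond.

What is new in the product? In `N#C[C:7]1=[C:8](C#N)[C@@H:4]2C[C@@:2]1(Cl)[CH:9]=[CH:3]2` a new six-membered ring runs through C2, C7, C8, C4, C3 and C9, and the methylene carbon bridges it between C2 and C4. C2 now bears chlorine at a bridgehead, and C4 bears hydrogen at the other.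

Both barriers are electronic energies in the gas phase, counted from the separated molecules, on geometries from B3LYP-D3(BJ)/def2-SVP. This step's barrier reads 12.2 kcal/mol at M06-2X/def2-TZVP and 11.7 kcal/mol at ωB97M-V/def2-TZVP, a move by -0.5 kcal/mol. In its class, 78 steps computed alike, the same change comes to +0.1 kcal/mol in the median and to between -0.5 kcal/mol and +0.7 kcal/mol in eight of ten: this step lies at the lower edge of that span. Between M06-2X/def2-TZVP and ωB97M-V/def2-TZVP the class's median move is small, +0.1 kcal/mol: on a next step of this class computed alike it is the allowance that counts: 0.6 kcal/mol around the barrier at M06-2X/def2-TZVP with the median added, as in eight of ten or more of these steps. Tried on this step: 12.3 kcal/mol expected, 11.7 kcal/mol found at ωB97M-V/def2-TZVP: off by 0.6 kcal/mol, inside the allowance.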